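`CCOC(=O)C[N:6](C)C.[CH3:4][F:2]`

Two bonds are in play here: N6-C4 forms and C4-F2 breaks. The step as drawn is `CCOC(=O)C[N:6](C)C.[CH3:4][F:2]>>CCOC(=O)C[N+:6](C)(C)[CH3:4].[F-:2]`. As drawn, from left to right, this step is a Menshutkin reaction (an amine with an alkyl halide).

Read the left side atom by atom. The amine `CCOC(=O)C[N:6](C)C` has N6 bonded to three carbons: two methyl groups and a methylene group that leads on to the ester group. The partner `[CH3:4][F:2]` is a single carbon, C4, bearing three hydrogens and F2. On the right, N6 has four carbon neighbours and carries a formal positive charge in `CCOC(=O)C[N+:6](C)(C)[CH3:4]`, while F2 stands alone as `[F-:2]` with a formal negative charge. C4 is now the fourth of those neighbours. N6 is the only atom of the amine that gains a bond, and C4 is the atom that swaps one neighbour for another: F2 out, N6 in. The ester group and the two methyl groups on N6 stand unchanged on both sides of the arrow. Both starting molecules are neutral, so the drawn change creates a pair of opposite formal charges.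

Three things are open: where the transition state lies, how high it stands, and what the two bonds look like on its far side. To answer them, energies and bond orders are needed. What follows is electronic energy at B3LYP-D3(BJ)/ma-def2-SVP (with p functions on hydrogen) in a conductor-like polarizable continuum model of acetonitrile wherever nothing else is named, with each barrier counted from the complex of the two partners; the geometries were optimised in that medium too. By bond order is meant the Wiberg bond order in the IAO basis. The path runs in one stage.

Where does the transition state lie on the way from the amine and its partner to the charged pair? The transition state lies at 45% of the stretch of the path in which the bonds change.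

How far have the bond changes come at that point? Judged by how far the bond changes have come at the transition state, 49% on average (under 40% early, over 60% late), the transition state is central; the per cent of the stretch says where it lies on the way, which is another measure.

How high is the barrier on the way to the new bond at N6? The climb comes out as a barrier in electronic energy above the complex of the two partners at B3LYP-D3(BJ)/ma-def2-SVP (with p functions on hydrogen) in a conductor-like polarizable continuum model of acetonitrile that comes to 18.3 kcal/mol. Beside it stands a barrier in electronic energy above the complex of the two partners at ωB97M-V/def2-TZVP//B3LYP-D3(BJ)/ma-def2-SVP (with p functions on hydrogen) in a conductor-like polarizable continuum model of acetonitrile that comes to 23.4 kcal/mol.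

What do N6-C4 and C4-F2 look like on the far side of the transition state? At 51% of the stretch of the path in which the bonds change the electronic energy at B3LYP-D3(BJ)/ma-def2-SVP (with p functions on hydrogen) in a conductor-like polarizable continuum model of acetonitrile is 17.8 kcal/mol above the complex of the two partners, with N6-C4 at 1.98 Å (bond order 0.49), C4-F2 at 1.90 Å (0.34).

F2 is the atom that ends up alone on the right of the arrow. How do N6-C4 and C4-F2 stand toward the close of the stretch in which they change? At 97% of that stretch the energy is 0.3 kcal/mol, with N6-C4 at 1.55 Å (bond order 0.88), C4-F2 at 2.34 Å (0.05). At 97% of that stretch the path is not yet at its end: the energy there lies 5.2 kcal/mol above the minimum at the product end of the path. The calculation gives a reaction energy in electronic energy between the minima at the two ends of the path at B3LYP-D3(BJ)/ma-def2-SVP (with p functions on hydrogen) in a conductor-like polarizable continuum model of acetonitrile that comes to -4.9 kcal/mol.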